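`C[C:7](=[CH2:2])[O:8][CH2:3][C:4]#[C:6]c1cccc(C#N)c1`

Drawing this one out, I start with what hangs on the reacting atoms. O8 sits on C7, and C7 also carries a methyl group and the terminal methylene C2. On its other side O8 holds the methylene C3, which is joined to the alkyne carbon C4. The other alkyne carbon, C6, carries a phenyl ring with a cyano group on it. The step as drawn is `C[C:7](=[CH2:2])[O:8][CH2:3][C:4]#[C:6]c1cccc(C#N)c1>>C[C:7]([CH2:2][C:6](c1cccc(C#N)c1)=[C:4]=[CH2:3])=[O:8]`.

As drawn, from left to right, this step is a propargyl Claisen-type [3,3]-sigmatropic rearrangement to an allene.

Reading across the arrow, C2-C6 forms and O8-C3 breaks. C7-O8 rises to a double bond, giving the ketone, C3-C4 rises to a double bond, and C2-C7 drops to a single bond. C4-C6 goes from a triple bond to a double bond, which leaves C3, C4 and C6 as the allene. The methyl group stays on C7 and the aryl ring stays on C6. At the saddle point the reacting atoms form a ring of six atoms. That saddle point and the minima on both sides were optimised at B3LYP-D3(BJ)/def2-SVP, and every other level here is a single-point energy on those structures.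

How high is the barrier, and how far does the number differ from level to level? As a starting point, here the level is B3LYP-D3(BJ)/def2-SVP in the gas phase, energies are told in electronic energy and a barrier is measured from the reactant at its lowest located minimum, save where something else is named. The calculation gives a barrier that comes to 28.3 kcal/mol above the reactant at its lowest located minimum, in electronic energy at B3LYP-D3(BJ)/def2-SVP in the gas phase. Swapping the basis set leads to a barrier that comes to 25.5 kcal/mol above the reactant at its lowest located minimum, in electronic energy at B3LYP-D3(BJ)/6-31G(d)//B3LYP-D3(BJ)/def2-SVP in the gas phase. The next single point yields a barrier that comes to 32.7 kcal/mol above the reactant at its lowest located minimum, in electronic energy at M06-2X/6-311+G(d,p)//B3LYP-D3(BJ)/def2-SVP in the gas phase. The remaining single point delivers a barrier that comes to 33.6 kcal/mol above the reactant at its lowest located minimum, in electronic energy at ωB97X-D/def2-SVP//B3LYP-D3(BJ)/def2-SVP in the gas phase.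

Now the product side: where does the allene ketone lie at each level? The optimised structures themselves have a reaction energy that comes to -25.0 kcal/mol between the reactant and the product, each at its lowest located minimum, in electronic energy at B3LYP-D3(BJ)/def2-SVP in the gas phase. Then there is a reaction energy that comes to -26.5 kcal/mol between the reactant and the product, each at its lowest located minimum, in electronic energy at B3LYP-D3(BJ)/6-31G(d)//B3LYP-D3(BJ)/def2-SVP in the gas phase. Next stands a reaction energy that comes to -22.6 kcal/mol between the reactant and the product, each at its lowest located minimum, in electronic energy at M06-2X/6-311+G(d,p)//B3LYP-D3(BJ)/def2-SVP in the gas phase. The single points close with a reaction energy that comes to -25.8 kcal/mol between the reactant and the product, each at its lowest located minimum, in electronic energy at ωB97X-D/def2-SVP//B3LYP-D3(BJ)/def2-SVP in the gas phase.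

Back to the barrier: how far does each single point sit from the number at the level of the geometry? Set against B3LYP-D3(BJ)/def2-SVP, B3LYP-D3(BJ)/6-31G(d)//B3LYP-D3(BJ)/def2-SVP lowers the barrier, counted from the reactant at its lowest located minimum, by 2.8 kcal/mol; both barriers are in electronic energy in the gas phase. Turning to the next single point, set against B3LYP-D3(BJ)/def2-SVP, M06-2X/6-311+G(d,p)//B3LYP-D3(BJ)/def2-SVP raises the barrier, counted from the reactant at its lowest located minimum, by 4.4 kcal/mol; both barriers are in electronic energy in the gas phase. For the remaining one, set against B3LYP-D3(BJ)/def2-SVP, ωB97X-D/def2-SVP//B3LYP-D3(BJ)/def2-SVP raises the barrier, counted from the reactant at its lowest located minimum, by 5.3 kcal/mol; both barriers are in electronic energy in the gas phase.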